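`O=[S@:4](C1CCC1)[O:5][CH2:3][CH:1]=[CH2:9]`

On the left of the board we have a sulfur, S4, that carries a doubly bonded oxygen, a cyclobutyl ring and O5. O5 links S4 to the methylene carbon C3, C3 carries C1, and C1 is double-bonded to the terminal carbon C9. Here is the whole step: `O=[S@:4](C1CCC1)[O:5][CH2:3][CH:1]=[CH2:9]>>O=[S@@:4](C1CCC1)([CH2:9][CH:1]=[CH2:3])=[O:5]`.

As drawn, from left to right, this step is a [2,3] rearrangement of an allyl sulfinate to an allyl sulfone.

Reading across, C9-S4 forms and C3-O5 breaks. C1-C3 rises to a double bond, C9-C1 drops to a single bond, and O5-S4 rises to a double bond. At the saddle point the reacting atoms form a ring of five atoms.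

The saddle point and the minima on both sides come from optimisation at B3LYP-D3(BJ)/def2-SVP in gas phase, and every other level on our board is a single point on those structures. So we have two questions. How high is the barrier at each level, and where does the product land against the reactant?

The level is B3LYP-D3(BJ)/def2-SVP in the gas phase, the energies are given in electronic energy and a barrier is counted from the reactant at its lowest located minimum, unless something else is named.

We begin the column of barriers with a barrier of 37.5 kcal/mol at B3LYP-D3(BJ)/def2-SVP in the gas phase, in electronic energy, above the reactant at its lowest located minimum. Next we write down a barrier of 38.3 kcal/mol at B3LYP/def2-SVP//B3LYP-D3(BJ)/def2-SVP in the gas phase, in electronic energy, above the reactant at its lowest located minimum. A change of basis set brings a barrier of 35.0 kcal/mol at B3LYP-D3(BJ)/6-31G(d)//B3LYP-D3(BJ)/def2-SVP in the gas phase, in electronic energy, above the reactant at its lowest located minimum. A second functional on the first basis set brings a barrier of 39.0 kcal/mol at PBE0-D3(BJ)/def2-SVP//B3LYP-D3(BJ)/def2-SVP in the gas phase, in electronic energy, above the reactant at its lowest located minimum. Last on the board, with another functional and another basis set, stands a barrier of 36.3 kcal/mol at ωB97X-D/def2-TZVP//B3LYP-D3(BJ)/def2-SVP in the gas phase, in electronic energy, above the reactant at its lowest located minimum.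

Now the two ends of the step. The calculation gives a 4.0 kcal/mol reaction energy at B3LYP-D3(BJ)/def2-SVP in the gas phase, in electronic energy, between the reactant and the product, each at its lowest located minimum. Beside it we put a 5.3 kcal/mol reaction energy at B3LYP/def2-SVP//B3LYP-D3(BJ)/def2-SVP in the gas phase, in electronic energy, between the reactant and the product, each at its lowest located minimum. The change of basis set brings a 0.2 kcal/mol reaction energy at B3LYP-D3(BJ)/6-31G(d)//B3LYP-D3(BJ)/def2-SVP in the gas phase, in electronic energy, between the reactant and the product, each at its lowest located minimum. For the second functional we write a 0.4 kcal/mol reaction energy at PBE0-D3(BJ)/def2-SVP//B3LYP-D3(BJ)/def2-SVP in the gas phase, in electronic energy, between the reactant and the product, each at its lowest located minimum. The last line of this column carries a -12.3 kcal/mol reaction energy at ωB97X-D/def2-TZVP//B3LYP-D3(BJ)/def2-SVP in the gas phase, in electronic energy, between the reactant and the product, each at its lowest located minimum.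

We return to the barriers and take the levels in the same order, beginning with the dispersion term: at B3LYP-D3(BJ)/def2-SVP, in electronic energy, the D3(BJ) dispersion term moves the barrier, counted from the reactant at its lowest located minimum, by 0.8 kcal/mol: the two values count as about the same. Turning to the basis set, with B3LYP-D3(BJ)/def2-SVP as the reference, B3LYP-D3(BJ)/6-31G(d)//B3LYP-D3(BJ)/def2-SVP gives a barrier, counted from the reactant at its lowest located minimum, that is 2.5 kcal/mol lower, in electronic energy in the gas phase. For the second functional, with B3LYP-D3(BJ)/def2-SVP as the reference, PBE0-D3(BJ)/def2-SVP//B3LYP-D3(BJ)/def2-SVP gives a barrier, counted from the reactant at its lowest located minimum, that is 1.5 kcal/mol higher, in electronic energy in the gas phase. And for the final line of the column, with B3LYP-D3(BJ)/def2-SVP as the reference, ωB97X-D/def2-TZVP//B3LYP-D3(BJ)/def2-SVP gives a barrier, counted from the reactant at its lowest located minimum, that is 1.2 kcal/mol lower, in electronic energy in the gas phase.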